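Question: for the rearrangement `C[CH:6]([CH3:7])[CH:8](N)[O:4]N>>C[CH:6]([O:4]N)[CH:8](N)[CH3:7]`, which bonds change, in what sequence, where on the path does the transition state lie, and how high is the barrier?

Start with the groups around the reacting atoms in `C[CH:6]([CH3:7])[CH:8](N)[O:4]N`. C8 carries an amino group, a hydrogen and the oxygen O4, which in turn bears a second amino group. Its neighbour C6 carries two methyl groups, one of them C7, and a hydrogen. In `[CH3:7][CH:8](N)[CH:6](C)[O:4]N` the aminooxy group stands on C6 and the methyl carbon C7 stands on C8. The carbon-carbon bond between C6 and C8 is drawn on both sides of the arrow, so two substituents on adjacent carbons exchange places. C8-O4 breaks and C6-C7 breaks. C6-O4 forms and C8-C7 forms. The four reacting atoms C6, C7, C8 and O4 make up a ring of four atoms at the transition state.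

What would one say from the structures alone? The forecaster reasoned that the oxygen has lone pairs and could bridge the two carbons cheaply. It reasoned that the methyl carbon has none and should be a poor bridging group. It therefore expected the oxygen to leave C8 first, and it expected the new bond from the methyl carbon to C8 to come afterwards. The forecaster concluded that the path should show two stages, an oxygen shift and then a methyl shift. The forecaster thought the product would be somewhat higher in energy than the reactant, so it expected a transition state in the middle of the coordinate. For the barrier, the forecaster argued that a migrating alkyl group would cost a great deal of energy and that the oxygen lone pairs would give only partial relief.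

Now along the computed path. Two conventions are needed: barriers are counted from the minimum at the reactant end of the path; unless something else is named they are given in electronic energy, in the gas phase, at B3LYP-D3(BJ)/def2-SVP. Further, the bond orders are of Wiberg's kind, in the IAO basis and the charges are IAO charges.

Look at the reactant end of the stretch, and there at the four distances around the ring: 2% into the stretch of the path in which the bonds change, the electronic energy at B3LYP-D3(BJ)/def2-SVP in the gas phase stands at 14.8 kcal/mol above the minimum at the reactant end of the path; C8-C7 is 2.52 Å long (bond order 0.01), C6-O4 is 2.49 Å long (0.01), C6-C7 is 1.53 Å long (1.00), C8-O4 is 1.76 Å long (0.70).

The next thing to ask is where the top of the profile stands. In the calculation, the transition state lies at 62% of the stretch of the path in which the bonds change. Its height is an 88.2 kcal/mol barrier in electronic energy above the minimum at the reactant end of the path at B3LYP-D3(BJ)/def2-SVP in the gas phase. A single-point energy on the same geometry yields a 94.7 kcal/mol barrier in electronic energy above the minimum at the reactant end of the path at ωB97M-V/def2-TZVP//B3LYP-D3(BJ)/def2-SVP in the gas phase. On the height: the blind forecast of 52.0 kcal/mol for the barrier in electronic energy above the minimum at the reactant end of the path at B3LYP-D3(BJ)/def2-SVP in the gas phase came out 36.2 kcal/mol too low. As to the place of the saddle point, the blind forecast that the transition state would be central holds: judged by how far the bond changes have come, the transition state is central.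

Beyond the top, look again at the same four bonds, now on the product side: 75% into the stretch of the path in which the bonds change, the electronic energy at B3LYP-D3(BJ)/def2-SVP in the gas phase stands at 78.6 kcal/mol above the minimum at the reactant end of the path; C8-C7 is 2.09 Å long (bond order 0.58), C6-O4 is 1.94 Å long (0.54), C6-C7 is 2.29 Å long (0.15), C8-O4 is 2.48 Å long (0.03).

What remains is the sequence of the bond changes, and each bond has a midpoint of its own. For the bond from oxygen to its old carbon, C8-O4 reaches half of its change at 27% of the stretch of the path in which the bonds change. For the methyl group's old bond, C6-C7 reaches half of its change at 58% of that stretch. Of the two new bonds, C8-C7 reaches half of its change at 72% of that stretch, and C6-O4 reaches half of its change at 72% of that stretch. The blind forecast that C8-O4 would change before C8-C7 along the path holds: along the path C8-C7 lags behind C8-O4. Concerning the number of stages, the forecast that the path would run in two stages does not hold: along the path the bonds change in one stage.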